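`CC(C)/[CH:3]=[S+:8]/[O-:6].c1ccc([C:4]#[CH:2])nc1>>CC(C)[C@H:3]1[S:8][O:6][C:4](c2ccccn2)=[CH:2]1`

`CC(C)/[CH:3]=[S+:8]/[O-:6].Fc1cccc([C:4]#[CH:2])c1>>CC(C)[C@H:3]1[S:8][O:6][C:4](c2cccc(F)c2)=[CH:2]1`

The pair shown is made of two reactions of a single class: from left to right as drawn, a 1,3-dipolar cycloaddition of a sulfine (a thiocarbonyl oxide) to an alkyne each time.

In the 2-pyridyl member and the 3-fluorophenyl member, the left-hand side holds the same sulfine beside a terminal alkyne. The sulfine is a chain of C3, S8 and O6, with C3 doubly bonded to S8, a formal positive charge on S8 and a formal negative charge on O6; C3 carries an isopropyl group and one hydrogen. The alkyne has the triple bond C2-C4, with a hydrogen on C2. The right-hand side of each reaction is one neutral molecule, built on a five-membered ring of C3, S8, O6, C4 and C2. Two bonds form: C3-C2 and O6-C4. C3-S8 drops to a single bond. C2-C4, triple on the left-hand side, is a double bond on the right-hand side. The formal charges on S8 and O6 are gone. The one group that is changed stands on C4. In the 2-pyridyl member it is a pyridine ring joined through the carbon next to the ring nitrogen. In the 3-fluorophenyl member it is a benzene ring with one ring carbon between the attachment carbon and the carbon bearing the fluorine. On the left-hand side the group sits on an alkyne carbon; on the right-hand side it sits on the ring carbon bonded to O6 and C2. Each side thus has it directly on an atom whose bonds change, with the ring nitrogen and the fluorine further off.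

A difference of 1.0 kcal/mol or less is too close to call; above that, the lower reaction energy is the more negative or less positive one; the four numbers rest on the structures optimised at B3LYP-D3(BJ)/def2-SVP, on which the harmonic frequencies are computed at the same level; one definition serves both members: right-hand side less left-hand side, taken between the separate, relaxed molecules of the two sides; only the kind of energy changes; level and medium stay B3LYP-D3(BJ)/def2-SVP and the gas phase; in the free energies the temperature is 298.15 K and each molecule is an ideal gas at 1 atm; a product that is one molecule has less free motion than the two reactants had, and only the free energy counts that loss of entropy. The 2-pyridyl member has a reaction energy of -70.8 kcal/mol in electronic energy, the 3-fluorophenyl member one of -67.3 kcal/mol: a difference of 3.5 kcal/mol, and the 2-pyridyl member lies lower. For the reaction energy in free energy the calculation returns -52.8 kcal/mol for the 2-pyridyl member and -49.5 kcal/mol for the 3-fluorophenyl member; the two differ by 3.3 kcal/mol, with the 2-pyridyl member the lower. The difference, the 3-fluorophenyl member's reaction energy less the 2-pyridyl member's, is itself a reaction energy: that of a formal exchange, the 3-fluorophenyl member's reaction run forwards and the 2-pyridyl member's run backwards. As the kind of energy changes, the 2-pyridyl member's reaction energy shifts by +18.0 kcal/mol, the 3-fluorophenyl member's by +17.8 kcal/mol: the difference goes from +3.5 kcal/mol to +3.3 kcal/mol, a change of 0.2 kcal/mol. For 566 pairs from 461 reactions of the class, one reaction energy shifts by 17.2 kcal/mol and a pair's difference by 0.6 kcal/mol (median sizes); in eight pairs out of ten the difference changes by 1.0 kcal/mol at most; for the 435 pairs that can be ranked in electronic energy, the ranking in free energy is the same in 403, reversed in none and too close to call in 32; this pair was itself counted. On a further pair from this class, estimate the difference in free energy by the one in electronic energy; eight times out of ten the two lie within 1.0 kcal/mol; of the 435 ranked pairs the ranking survives in 403; single reaction energies are shifted at least twice as much, 17.2 kcal/mol against 0.6 kcal/mol in the median; the counts compare one setting with the other and give no verdict on the harmonic treatment. This pair: a change of 0.2 kcal/mol in the difference, within the 1.0 kcal/mol that covers eight pairs in ten; in electronic energy as in free energy, the lower reaction energy belongs to the 2-pyridyl member.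

How often such an estimate holds was counted on some computed cases of the class; for further cases it may hold less often.

The def2-SVP basis is too small for the bonds of oxidised sulfur. The electronic reaction energies are better taken from ωB97M-V/def2-TZVP, which on the same geometries gives -57.3 kcal/mol for the 2-pyridyl member and -54.3 kcal/mol for the 3-fluorophenyl member.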